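`CC(=O)[C:3]#[N+:4][O-:9].CO/[CH:1]=[CH:8]/C#N`

Notes to self, bond bookkeeping to begin with. C3-C8 forms and O9-C1 forms; those are the two new bonds. The partners are `CC(=O)[C:3]#[N+:4][O-:9]`, which carries an acetyl group on C3 and formal charges on N4 and O9, and `CO/[CH:1]=[CH:8]/C#N`, where C1 bears the methoxy group and C8 bears the cyano group. As drawn, C3-N4 drops to a double bond and C8-C1 drops to a single bond. The product is `CO[C@@H:1]1[O:9][N:4]=[C:3](C(C)=O)[C@H:8]1C#N`, a ring of five atoms as drawn, with the methoxy carbon bonded to the ring oxygen and the cyano carbon bonded to the acetyl-bearing carbon.

At the saddle point the reacting atoms form a ring of five atoms. The structures of this saddle point and of the minima on both sides were optimised at B3LYP-D3(BJ)/def2-SVP in the gas phase. Every other level below is a single point on those structures.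

Questions to keep open while reading on. How high is the barrier at the level of the geometries? How does the number differ when another level is put on the same structures? What does each level give for the reaction energy?

Convention for everything below: barriers are counted from the separated molecules; unless something else is named they are given in electronic energy, in the gas phase, at B3LYP-D3(BJ)/def2-SVP.

At the level of the geometries itself, the cycloaddition has a barrier in electronic energy above the separated molecules at B3LYP-D3(BJ)/def2-SVP in the gas phase that comes to 7.8 kcal/mol. Going from separate partners to the ring product comes with a -40.7 kcal/mol reaction energy in electronic energy between the separate, relaxed molecules of the two sides at B3LYP-D3(BJ)/def2-SVP in the gas phase.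

Next the level whose name lacks the dispersion term. Here the calculation finds a barrier in electronic energy above the separated molecules at B3LYP/def2-SVP//B3LYP-D3(BJ)/def2-SVP in the gas phase that comes to 15.1 kcal/mol. As for the shift, set against B3LYP-D3(BJ)/def2-SVP, B3LYP/def2-SVP//B3LYP-D3(BJ)/def2-SVP raises the barrier, counted from the separated molecules, by 7.3 kcal/mol, both in electronic energy in the gas phase. The product side gets a -34.5 kcal/mol reaction energy in electronic energy between the separate, relaxed molecules of the two sides at B3LYP/def2-SVP//B3LYP-D3(BJ)/def2-SVP in the gas phase.

Then another level in the same basis set. For this one I note a barrier in electronic energy above the separated molecules at PBE0-D3(BJ)/def2-SVP//B3LYP-D3(BJ)/def2-SVP in the gas phase that comes to 8.4 kcal/mol. Against the starting value, set against B3LYP-D3(BJ)/def2-SVP, PBE0-D3(BJ)/def2-SVP//B3LYP-D3(BJ)/def2-SVP moves the barrier, counted from the separated molecules, by 0.6 kcal/mol, which counts as about the same, both in electronic energy in the gas phase. Its companion number is a -47.0 kcal/mol reaction energy in electronic energy between the separate, relaxed molecules of the two sides at PBE0-D3(BJ)/def2-SVP//B3LYP-D3(BJ)/def2-SVP in the gas phase.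

Still in the same basis set, the next single point yields a barrier in electronic energy above the separated molecules at ωB97X-D/def2-SVP//B3LYP-D3(BJ)/def2-SVP in the gas phase that comes to 11.7 kcal/mol. For the comparison, set against B3LYP-D3(BJ)/def2-SVP, ωB97X-D/def2-SVP//B3LYP-D3(BJ)/def2-SVP raises the barrier, counted from the separated molecules, by 3.9 kcal/mol, both in electronic energy in the gas phase. Ring formation is assigned a -47.3 kcal/mol reaction energy in electronic energy between the separate, relaxed molecules of the two sides at ωB97X-D/def2-SVP//B3LYP-D3(BJ)/def2-SVP in the gas phase.

Finally the one level with the other basis set. The same step now shows a barrier in electronic energy above the separated molecules at ωB97M-V/def2-TZVP//B3LYP-D3(BJ)/def2-SVP in the gas phase that comes to 12.3 kcal/mol. Its reaction side reads as a -49.7 kcal/mol reaction energy in electronic energy between the separate, relaxed molecules of the two sides at ωB97M-V/def2-TZVP//B3LYP-D3(BJ)/def2-SVP in the gas phase. On the shift, set against B3LYP-D3(BJ)/def2-SVP, ωB97M-V/def2-TZVP//B3LYP-D3(BJ)/def2-SVP raises the barrier, counted from the separated molecules, by 4.5 kcal/mol, both in electronic energy in the gas phase.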